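Which bonds change in the step `COC(=O)Oc1cccc(-[c:8]2[n:1][s:9][c:7](=O)[o:5]2)c1>>COC(=O)Oc1cccc([C:8]#[N+:1][S-:9])c1.O=[C:7]=[O:5]`, and what barrier does it carry? The bonds that have to be broken are C8-O5 and S9-C7, and the bonds that have to gain order are C8-N1 and C7-O5. The step drawn here, read from left to right, is a loss of carbon dioxide from a 1,3,4-oxathiazol-2-one to a nitrile sulfide.

The reactant `COC(=O)Oc1cccc(-[c:8]2[n:1][s:9][c:7](=O)[o:5]2)c1` has two rings joined by one single bond. One is a benzene ring. The other is a heterocycle of five atoms, which runs C8, N1, S9, C7, O5 and closes from O5 back onto C8. C8 carries the benzene ring and is bonded to both N1 and O5. S9 stands between N1 and C7 and carries no further group. C7 is the carbonyl carbon of the heterocycle: it bears an oxygen outside the ring by a double bond and stands between S9 and O5. On the benzene ring a methoxycarbonyloxy group stands meta to C8, with one ring carbon between the two points of attachment. The bonds of that group, those of the benzene ring and the nitrogen-sulfur bond all stay as drawn.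

C8-O5 breaks on one side of the heterocycle and S9-C7 breaks on the other, which cuts it into two fragments. In the nitrile sulfide `COC(=O)Oc1cccc([C:8]#[N+:1][S-:9])c1`, C8 bears the benzene ring and a triple bond to N1, N1 bears a formal positive charge, and S9 is a terminal atom with a formal negative charge. In `O=[C:7]=[O:5]`, C7-O5 rises to a double bond, and C7 bears two double bonds to oxygen.

Electronic energies in the gas phase, barriers from the reactant at its lowest located minimum; both levels on geometries from B3LYP-D3(BJ)/def2-SVP. At M06-2X/def2-TZVP this step's barrier is 40.7 kcal/mol, at ωB97M-V/def2-TZVP 41.9 kcal/mol: a move by +1.2 kcal/mol. In its class, 170 steps computed alike, the same change comes to +1.1 kcal/mol in the median and to between +0.7 kcal/mol and +1.2 kcal/mol in eight of ten: this step lies at the upper edge of that span. The barrier at M06-2X/def2-TZVP with the class's median added came within 0.4 kcal/mol of the barrier at ωB97M-V/def2-TZVP in eight of ten or more of these steps: allow for as much on a next step of the class. This step's own sum, 41.8 kcal/mol, misses its barrier at ωB97M-V/def2-TZVP by 0.1 kcal/mol: within the allowance; without the median added the miss is 1.2 kcal/mol; this step is one of the 170 steps counted.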